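How high is the barrier of this step, and how does the quoted value depend on the kind of energy chosen? In `C=C/[CH:4]=[N+:1](/C)[O-:6].C[C:7](C(=O)C(F)(F)F)=[CH2:3]>>C=C[C@H:4]1[N:1](C)[O:6][C@:7](C)(C(=O)C(F)(F)F)[CH2:3]1`, C4 bears a vinyl group and a double bond to N1, N1 bears a methyl group and O6, C7 bears a methyl group and a trifluoroacetyl group, and C3 is a terminal methylene. As drawn, from left to right, this step is a 1,3-dipolar cycloaddition of a nitrone to an alkene. The new bonds are C4-C3 and O6-C7, while C4-N1 drops to a single bond and C3-C7 drops to a single bond. The product is a five-membered ring in which nitrogen and oxygen are neighbours.

From the structures, the trifluoroacetyl group on C7 should make the alkene a good dipolarophile. Building a quaternary carbon at C7 should be demanding. The forecaster reasoned that these two effects would pull the barrier in opposite directions. The forecaster reasoned that trading two pi bonds for two new single bonds would make the reaction clearly exothermic. It expected some conjugation of the vinyl group to be surrendered in the product.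

Unless the sentence names something else, read every energy as electronic energy at ωB97M-V/def2-TZVP on geometries from B3LYP-D3(BJ)/def2-SVP in the gas phase and every barrier as measured from the separated molecules. The calculation finds a 9.0 kcal/mol barrier above the separated molecules, in electronic energy at ωB97M-V/def2-TZVP//B3LYP-D3(BJ)/def2-SVP in the gas phase. The blind forecast of 14.0 kcal/mol for the barrier in electronic energy above the separated molecules at ωB97M-V/def2-TZVP//B3LYP-D3(BJ)/def2-SVP in the gas phase turned out 5.0 kcal/mol too high.

Other numbers can be quoted for this same saddle point, each correct for its own kind of energy. Zero-point motion comes next, with a 10.3 kcal/mol barrier above the separated molecules, in electronic energy with zero-point energy at ωB97M-V/def2-TZVP//B3LYP-D3(BJ)/def2-SVP in the gas phase. Enthalpy gives a 9.8 kcal/mol barrier above the separated molecules, in enthalpy at ωB97M-V/def2-TZVP//B3LYP-D3(BJ)/def2-SVP in the gas phase. Free energy then brings a 23.3 kcal/mol barrier above the separated molecules, in free energy (harmonic, 1 atm) at ωB97M-V/def2-TZVP//B3LYP-D3(BJ)/def2-SVP in the gas phase.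

The soft vibrations can be handled in another way. The treatment of low modes after Grimme places the entropy of each vibration between that of a harmonic oscillator and that of a free rotor, with softer vibrations lying closer to the rotor, while zero-point energy and enthalpy stay harmonic. This treatment yields a 24.2 kcal/mol barrier above the separated molecules, in free energy (low modes after Grimme, 1 atm) at ωB97M-V/def2-TZVP//B3LYP-D3(BJ)/def2-SVP in the gas phase.

The standard state is the remaining choice. Moving to the other standard state, the harmonic treatment gives a 21.4 kcal/mol barrier above the separated molecules, in free energy (harmonic, 1 M) at ωB97M-V/def2-TZVP//B3LYP-D3(BJ)/def2-SVP in the gas phase. Low modes after Grimme at that standard state give a 22.3 kcal/mol barrier above the separated molecules, in free energy (low modes after Grimme, 1 M) at ωB97M-V/def2-TZVP//B3LYP-D3(BJ)/def2-SVP in the gas phase.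

Past the saddle point, the path leads to the ring. The step ends with a reaction energy of -16.9 kcal/mol between the minima at the two ends of the path, in electronic energy at ωB97M-V/def2-TZVP//B3LYP-D3(BJ)/def2-SVP in the gas phase. It also shows a reaction energy of -6.9 kcal/mol between the minima at the two ends of the path, in electronic energy at B3LYP-D3(BJ)/def2-SVP in the gas phase. It further has a reaction energy of -28.8 kcal/mol between the separate, relaxed molecules of the two sides, in electronic energy at ωB97M-V/def2-TZVP//B3LYP-D3(BJ)/def2-SVP in the gas phase. The blind forecast of -26.0 kcal/mol for the reaction energy in electronic energy between the separate, relaxed molecules of the two sides at ωB97M-V/def2-TZVP//B3LYP-D3(BJ)/def2-SVP in the gas phase turned out 2.8 kcal/mol too high.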